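`Fc1ccccc1[C:1]#[N+:4][S-:9].Cl[C:8]#[CH:5]>>Fc1ccccc1-[c:1]1[n:4][s:9][cH:5][c:8]1Cl`

`Clc1ccc([C:1]#[N+:4][S-:9])cc1.Cl[C:8]#[CH:5]>>Clc1ccc(-[c:1]2[n:4][s:9][cH:5][c:8]2Cl)cc1`

One class holds both reactions shown: taken from left to right as drawn, either one is a 1,3-dipolar cycloaddition of a nitrile sulfide to an alkyne.

The 2-fluorophenyl member and the 4-chlorophenyl member start from the same alkyne, with chlorine on C8 and hydrogen on C5. Beside it on the left-hand side of each stands a nitrile sulfide, the chain C1, N4, S9 with an aryl group on C1. The right-hand side of each holds one molecule, an isothiazole: a five-membered ring running C1, N4, S9, C5, C8 and back to C1. That side has two bonds the left-hand side lacks, C1-C8 and S9-C5. No pair of atoms comes apart, but C1-N4 and C8-C5, drawn triple on the left-hand side, are ring bonds on the right-hand side, and the formal charges on N4 and S9 are gone. The one change from member to member is the aryl group. The 2-fluorophenyl member carries fluorine on the benzene ring carbon next to the one bonded to C1; the 4-chlorophenyl member carries chlorine on the benzene ring carbon opposite that one. On both sides of each reaction the aryl group sits directly on C1, an atom whose bonds change, and its halogen sits further off.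

For both members the reaction energy is taken between the separate, relaxed molecules of the two sides, right-hand side less left-hand side; the same structures, optimised at B3LYP-D3(BJ)/def2-SVP, are used for both kinds of energy, and the harmonic frequencies come from that level; lower means more negative or less positive, and a lower member is named only where the two differ by more than 1.0 kcal/mol; neither the level nor the medium changes: each number is a reaction energy at B3LYP-D3(BJ)/def2-SVP in the gas phase; each free energy is that of ideal gases at 1 atm and 298.15 K; both reactions join two molecules into one; the entropy lost with the free motion of two molecules enters only the free energy, with a plus sign.

The reaction energies in electronic energy are -83.3 kcal/mol (the 2-fluorophenyl member) and -84.2 kcal/mol (the 4-chlorophenyl member); the two differ by 0.9 kcal/mol: too close to call.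

The 2-fluorophenyl member has a reaction energy of -67.0 kcal/mol in free energy, the 4-chlorophenyl member one of -68.3 kcal/mol; the two differ by 1.3 kcal/mol, with the 4-chlorophenyl member the lower.

The difference, the 4-chlorophenyl member's reaction energy less the 2-fluorophenyl member's, is itself a reaction energy: that of a formal exchange, the 4-chlorophenyl member's reaction run forwards and the 2-fluorophenyl member's run backwards.

From electronic energy to free energy, +16.3 kcal/mol is the shift of the 2-fluorophenyl member's reaction energy and +15.9 kcal/mol that of the 4-chlorophenyl member's; the difference between the two changes by 0.4 kcal/mol, from -0.9 kcal/mol to -1.3 kcal/mol.

For this class the count runs over 363 pairs, which draw on 281 reactions: the median sizes are 16.9 kcal/mol for the shift of a reaction energy and 0.3 kcal/mol for the change of a difference; in eight pairs out of ten the change stays at 0.8 kcal/mol or less; a lower member can be named in electronic energy in 186 pairs: in free energy the same member is lower in 170, the other in none, and the call is too close in 16; the pairs counted for the class include this pair.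

On a further pair from this class, take the difference in free energy to be its value in electronic energy: within 0.8 kcal/mol of that value eight times out of ten; the lower member stays the lower in 170 of 186 pairs that can be ranked; a difference changes by 0.3 kcal/mol in the median, a reaction energy on its own shifts by 16.9 kcal/mol: at least twice as much; whether the harmonic treatment is right in itself, these counts do not say.

Carried over unchanged, this pair's difference would be off by 0.4 kcal/mol, within the 0.8 kcal/mol allowed; the call is too close in electronic energy; in free energy the lower reaction energy belongs to the 4-chlorophenyl member.

How often such an estimate holds was counted on some computed cases of the class; for further cases it may hold less often.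

On the same geometries the more reliable ωB97M-V/def2-TZVP gives electronic reaction energies of -91.3 kcal/mol for the 2-fluorophenyl member and -91.2 kcal/mol for the 4-chlorophenyl member. In free energy, by the same corrections as above, they become -75.0 kcal/mol for the 2-fluorophenyl member and -75.3 kcal/mol for the 4-chlorophenyl member, so there the two reaction energies are too close to rank.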